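Note to self, for rereading later: both paths start from the same molecule, make the same bonds and end at the same product. The starting structure is `CO[C:6](=[CH2:7])[O:9][CH2:3]/[CH:1]=[CH:2]/OC(C)C`, and the whole change, with labels kept, is `CO[C:6](=[CH2:7])[O:9][CH2:3]/[CH:1]=[CH:2]/OC(C)C>>CO[C:6]([CH2:7][C@H:2](OC(C)C)[CH:1]=[CH2:3])=[O:9]`.

Walk along the chain atom by atom. C6 carries a methoxy group, a double bond to the methylene end C7, and O9. O9 is joined to C3, C3 to C1, and C1 is doubly bonded to C2, which carries the isopropoxy group. That makes a chain of six atoms: C7, C6, O9, C3, C1, C2. Its two ends meet, and C7-C2 is the new bond. O9-C3 breaks. One bond forms and one breaks, and the four links in between shift with them: C6-O9 rises to a double bond, C3-C1 rises to a double bond, C7-C6 drops to a single bond and C1-C2 drops to a single bond.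

Now check the atoms against the product, `[CH2:3]=[CH:1][C@H:2]([CH2:7][C:6](=[O:9])OC)OC(C)C`. C6 ends up in the ester group, with O9 as its carbonyl oxygen. C7 is now a methylene between C6 and C2. C3 has become the methylene end of a vinyl group on C2. C2 now has four different groups on it, and both paths end in the same configuration there as drawn. The methoxy group and the isopropoxy group stay where they are throughout.

The fork, then, is in the name of the path. At the transition state the reacting atoms form a ring of six atoms, and that ring is a boat on one path and a chair on the other.

One convention for the progress questions: bond orders are Wiberg bond orders in the IAO basis, at B3LYP-D3(BJ)/def2-SVP. What stays open? How far have C7-C2 and O9-C3 come at each transition state? How high is each barrier? Does the calculation separate the two paths at all?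

Take the boat path. Its optimised saddle point has lengths of 2.62 Å for C7-C2 and 2.00 Å for O9-C3 at the boat transition state. On progress, the two forming and breaking bonds have made 40% of their change in bond order on average.

Now the chair path. Its optimised saddle point has lengths of 2.54 Å for C7-C2 and 1.95 Å for O9-C3 at the chair transition state. On progress, the two forming and breaking bonds have made 39% of their change in bond order on average.

Next come the heights. Unless something else is named, an energy here is an electronic energy at ωB97M-V/def2-TZVP on geometries from B3LYP-D3(BJ)/def2-SVP in the gas phase, and a barrier is counted from the reactant at its lowest located minimum. In the calculation, the barrier in electronic energy above the reactant at its lowest located minimum at ωB97M-V/def2-TZVP//B3LYP-D3(BJ)/def2-SVP in the gas phase on the boat path, 24.7 kcal/mol, and that on the chair path, 24.2 kcal/mol, are about the same. Written as a gap, the barrier in electronic energy above the reactant at its lowest located minimum at ωB97M-V/def2-TZVP//B3LYP-D3(BJ)/def2-SVP in the gas phase of the chair path and that of the boat path lie 0.5 kcal/mol apart, which counts as about the same. For the verdict, the chair path and the boat path lie too close to name a winner.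

Both paths end at the same product. For the overall change, the reaction energy in electronic energy between the separate, relaxed molecules of the two sides at ωB97M-V/def2-TZVP//B3LYP-D3(BJ)/def2-SVP in the gas phase on the boat path, -32.3 kcal/mol, and that on the chair path, -32.3 kcal/mol, are about the same.

What sets the two transition states apart, one question at a time? Begin with the new bond: C7-C2 at the boat transition state, 2.62 Å, is longer than that bond at the chair transition state, 2.54 Å. And the bond that breaks? O9-C3 at the chair transition state, 1.95 Å, is shorter than that bond at the boat transition state, 2.00 Å. How do the mean shares of change compare across the two shapes? The mean share of their change in bond order that the two forming and breaking bonds have made at the boat transition state, 40%, and that at the chair transition state, 39%, are about the same. How evenly do the two bonds share the change? The synchronicity at the boat transition state, 0.52, is smaller than that at the chair transition state, 0.58.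

Which of the two bonds has come further within each structure? On the boat side, O9-C3 is further along than C7-C2 at the boat transition state. On the chair side, O9-C3 is further along than C7-C2 at the chair transition state.

Where do the saddle points stand between reactant and product? The transition state is early in both paths.

A final pair of numbers, to read side by side with the barriers above. The boat path has an 18.0 kcal/mol barrier in electronic energy above the reactant at its lowest located minimum at B3LYP-D3(BJ)/def2-SVP in the gas phase on the boat path. The chair path comes to a 19.0 kcal/mol barrier in electronic energy above the reactant at its lowest located minimum at B3LYP-D3(BJ)/def2-SVP in the gas phase on the chair path.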